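The step under discussion is drawn as `CCOC(=O)[C:1](=[CH2:4])[CH2:2][O:9][C:3]#[N:6]>>CCOC(=O)[C:1]([CH2:4][N:6]=[C:3]=[O:9])=[CH2:2]`. On seeing these structures, the forecaster pictured one concerted shift through a six-membered cyclic array. As drawn, from left to right, this step is a [3,3]-sigmatropic rearrangement of an allylic cyanate or thiocyanate to an isocyanate or isothiocyanate.

Read off the drawing, N6 is the terminal nitrogen of the cyano group and C4 is the methylene end of the alkene. N6-C4 forms and O9-C2 breaks. C1-C4 drops to a single bond and C1-C2 rises to a double bond. In the cyano unit, C3-O9 rises to a double bond and N6-C3 drops to a double bond. The cyano carbon C3 is bonded to O9 and N6 on both sides of the arrow. C2 and C4 are both methylene carbons attached to C1, so the allyl unit ends in the same kind of atom on each side. The ester group stands on C1, the middle carbon of that unit. The reacting atoms form a ring of six atoms at the transition state.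

The forecaster reasoned that the isocyanate should be much more stable than the cyanate. It reasoned that the migrating oxygen would trade a weak single bond for a strong double bond. The forecaster argued that this driving force and an undemanding cyclic geometry should keep the barrier in check. The forecaster assumed that the ester would raise the barrier slightly because a withdrawing group on the allyl middle should disfavour the charge separation at the transition state. For the geometry, the forecaster expected the forming bond to be still long as the nitrogen of a linear cyanate approached the alkene end. It expected the breaking bond to be clearly stretched from its normal length. The forecaster concluded that the transition state would be central because the two bond changes should stand level in a symmetric-looking array.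

How high, then, is the climb? Unless something else is named, barriers are counted from the reactant at its lowest located minimum and given in enthalpy, in the gas phase, at ωB97M-V/def2-TZVP//B3LYP-D3(BJ)/def2-SVP. Between the two ends of the step stands a reaction energy of -27.8 kcal/mol in enthalpy between the reactant and the product, each at its lowest located minimum at ωB97M-V/def2-TZVP//B3LYP-D3(BJ)/def2-SVP in the gas phase. The calculation gives a 16.8 kcal/mol barrier in enthalpy above the reactant at its lowest located minimum at ωB97M-V/def2-TZVP//B3LYP-D3(BJ)/def2-SVP in the gas phase. The blind forecast of 24.0 kcal/mol for the barrier in enthalpy above the reactant at its lowest located minimum at ωB97M-V/def2-TZVP//B3LYP-D3(BJ)/def2-SVP in the gas phase lies 7.2 kcal/mol over the calculated value.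

Next comes the saddle point itself, which carries a single imaginary frequency of 335i cm-1. N6-C4 makes up 46% of the stretching of the two forming and breaking bonds in the imaginary mode, and O9-C2 makes up 54% of the stretching of the two forming and breaking bonds in the imaginary mode.

The carbon-oxygen bond is the natural place to begin on the geometry. It starts from O9-C2 at 1.47 Å at the reactant end of the path. The optimised structure has O9-C2 at 1.97 Å at the transition state. The forecast of 1.95 Å for O9-C2 is 0.02 Å shorter than the calculated value and counts as a hit.

Turn now to the new bond. It ends as N6-C4 at 1.44 Å at the product end of the path. The saddle point has N6-C4 at 2.33 Å at the transition state. The forecast of 2.15 Å for N6-C4 is 0.18 Å shorter than the calculated value.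

Lengths alone leave open how the bonding is shared out along the ring. The bond orders are of Wiberg's kind, in the IAO basis and the charges are IAO charges, at B3LYP-D3(BJ)/def2-SVP. The two bonds that form and break show an N6-C4 bond order of 0.22 at the transition state and an O9-C2 bond order of 0.39. The cyano unit has a C3-O9 bond order of 1.51 and an N6-C3 bond order of 2.38. The allyl unit has a C2-C1 bond order of 1.34 and a C1-C4 bond order of 1.52.

How far has each of the two principal bonds come? N6-C4 stands at 22% of its change in bond order, and O9-C2 stands at 55% of its change in bond order. O9-C2 is further along than N6-C4 at the transition state. The forecaster's guess that the two bond changes would stand level does not hold. On average the two forming and breaking bonds stand at 38% of their change in bond order at the transition state. The blind forecast that the transition state would be central does not hold: this is an early transition state.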